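`C=[C:8](O)[CH:3](N)[C:2](N)=[O:5]`

Four atoms make up the ring in which the bonds change at the saddle point: C8, C3, C2 and O5. In the reactant `C=[C:8](O)[CH:3](N)[C:2](N)=[O:5]` the carbon C8, which carries a hydroxyl group and a terminal methylene group, is bonded to C3. C3 bears an amino group and is bonded to the amide carbon C2, and C2 is double-bonded to O5.

What has to happen to reach `C=[C:8](O)[O:5]/[C:2](N)=[CH:3]/N`? C8-C3 breaks. C8-O5 forms. C2-O5 drops to a single bond, and C2-C3 rises to a double bond. The group on C8 thus moves from carbon to oxygen across the amide unit, and the whole step is `C=[C:8](O)[CH:3](N)[C:2](N)=[O:5]>>C=[C:8](O)[O:5]/[C:2](N)=[CH:3]/N`.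

Where do the structures come from, and how are the energies counted? For everything that comes next, the level is B3LYP-D3(BJ)/def2-SVP in the gas phase and the energies are given in electronic energy, unless something else is named; a barrier is counted from the minimum at the reactant end of the path. The saddle point and the two minima beside it were optimised there, and every other level enters as a single point on those structures.

What does the dispersion term do to the height of this saddle point? According to the calculation, at B3LYP-D3(BJ)/def2-SVP, in electronic energy, the D3(BJ) dispersion term moves the barrier, counted from the minimum at the reactant end of the path, by 0.6 kcal/mol, which counts as about the same.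

What does the step to another level do to the number? Taking the levels one by one, in electronic energy in the gas phase, the change from B3LYP-D3(BJ)/def2-SVP to M06-2X/def2-TZVP//B3LYP-D3(BJ)/def2-SVP raises the barrier, counted from the minimum at the reactant end of the path, by 2.7 kcal/mol.

And the remaining level? For this one, in electronic energy in the gas phase, the change from B3LYP-D3(BJ)/def2-SVP to ωB97M-V/def2-TZVP//B3LYP-D3(BJ)/def2-SVP raises the barrier, counted from the minimum at the reactant end of the path, by 2.0 kcal/mol.

How high is the barrier itself at each level? For this four-membered ring of reacting atoms, the barrier in electronic energy above the minimum at the reactant end of the path in the gas phase, always with the saddle point and the minima on both sides as optimised at B3LYP-D3(BJ)/def2-SVP, comes to 84.6 kcal/mol at B3LYP-D3(BJ)/def2-SVP, 84.0 kcal/mol at B3LYP/def2-SVP, 87.3 kcal/mol at M06-2X/def2-TZVP and 86.6 kcal/mol at ωB97M-V/def2-TZVP.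

How do the two ends of the path lie relative to each other? At the level of the geometry, the computed result is a 32.5 kcal/mol reaction energy in electronic energy between the minima at the two ends of the path at B3LYP-D3(BJ)/def2-SVP in the gas phase. With the dispersion term left out, there is a 31.4 kcal/mol reaction energy in electronic energy between the minima at the two ends of the path at B3LYP/def2-SVP//B3LYP-D3(BJ)/def2-SVP in the gas phase. The next single points yield a 30.0 kcal/mol reaction energy in electronic energy between the minima at the two ends of the path at M06-2X/def2-TZVP//B3LYP-D3(BJ)/def2-SVP in the gas phase. The list closes with a 32.5 kcal/mol reaction energy in electronic energy between the minima at the two ends of the path at ωB97M-V/def2-TZVP//B3LYP-D3(BJ)/def2-SVP in the gas phase.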